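In `C[C:2](N)([NH:7][C:6](=O)O)[CH3:1]>>[H]/[N:7]=[C:2](\C)N.O=[C:6](O)[CH3:1]` the bond to be made is C1-C6, and the bonds to be broken are C2-C1 and N7-C6. The bonds that change in this step: a carbon-carbon bond forms, a carbon-carbon bond breaks, a carbon-nitrogen bond breaks and a carbon-nitrogen single bond becomes a double bond; the members of its class, steps that start from one molecule, drawn from two public data sets and recomputed here, share this pattern. In the steps of one class the same bonds change and the same ones share an atom; the members have at most 10 non-hydrogen atoms. The reactant `C[C:2]([CH3:1])(N)[NH:7][C:6](=O)O` is a carbamic acid. Its nitrogen N7 carries one hydrogen and links C2 to the carbonyl carbon C6, which also bears a doubly bonded oxygen and a hydroxyl group. C2 is a saturated carbon with four single bonds: to the methyl carbon C1, to a second methyl group, to an amino group and to N7. C1 is the atom that changes partner: C2-C1 breaks and C1-C6 forms, while N7-C6 breaks in the same step. C2-N7 rises to a double bond. At the saddle point C1, C2, N7 and C6 form a ring of four atoms. The one molecule comes apart into two products. The new double bond C2-N7 stands in the amidine `[H]/[N:7]=[C:2](\C)N`, where N7 bears one hydrogen and C2 a methyl group and an amino group. The new bond C1-C6 stands in acetic acid `[CH3:1][C:6](=O)O`, where C6 bears the methyl carbon C1, a doubly bonded oxygen and a hydroxyl group. On geometries from B3LYP-D3(BJ)/def2-SVP throughout: electronic energies in the gas phase, with barriers from the minimum at the reactant end of the path. The barrier of this step: 83.0 kcal/mol at B3LYP/def2-SVP; 81.8 kcal/mol at B3LYP-D3(BJ)/def2-SVP; the move, -1.2 kcal/mol. Over 162 steps of the class, computed alike, that change has a median of -0.6 kcal/mol; its middle eight tenths run from -1.7 kcal/mol to +0.2 kcal/mol: this step lies inside that span. A median move of -0.6 kcal/mol is less than the scatter around it: the allowance counts for more than the median; for a next step computed alike expect the barrier at B3LYP-D3(BJ)/def2-SVP within 1.1 kcal/mol of its barrier at B3LYP/def2-SVP plus the class's median: of the steps counted, eight of ten or more bear that out. Left as it stands, this step's 83.0 kcal/mol at B3LYP/def2-SVP lies 1.2 kcal/mol from its barrier at B3LYP-D3(BJ)/def2-SVP; the sum with the median, 82.4 kcal/mol, is 0.6 kcal/mol off, within the allowance. This step is itself among the 162 steps counted.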